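Question: which bonds change between which atoms in this step, and how far apart do its barriers stand between two kinds of calculation?

As drawn, the step is `C[N@@+:6](c1ccccc1)([CH2:9][C:3]#[CH:8])[O-:4]>>C[N:6](c1ccccc1)[O:4][CH:8]=[C:3]=[CH2:9]`. N6 carries a methyl group, a phenyl group, the oxide oxygen O4 and the methylene carbon C9, and C9 is bonded to the alkyne carbon C3. The step drawn here, read from left to right, is a [2,3] shift of propargylamine N-oxides to O-allenyl hydroxylamines.

The reactant is a tertiary amine oxide: N6 bears a formal positive charge, O4 a formal negative charge, and N6 is drawn as a stereocentre. The alkyne ends at C8, a terminal carbon with one hydrogen. C8-O4 forms between the oxide oxygen and this terminal carbon, and C9-N6 breaks, parting the methylene carbon from the nitrogen. In the same step, C3-C9 rises to a double bond and C8-C3 drops to a double bond. The product `[CH2:9]=[C:3]=[CH:8][O:4][N:6](C)c1ccccc1` is a neutral molecule with an oxygen-carbon link from O4 to C8 and an allene unit, with C3 at its centre, C8 bearing O4 and C9 as a methylene end.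

Geometries from B3LYP-D3(BJ)/def2-SVP; on them electronic energies in the gas phase, barriers from the reactant at its lowest located minimum. From B3LYP/def2-SVP to B3LYP-D3(BJ)/def2-SVP this step's barrier goes from 12.4 kcal/mol to 12.6 kcal/mol: by +0.2 kcal/mol. For that change the class's median is 0.0 kcal/mol over 36 steps computed alike; eight of ten lie between -1.3 kcal/mol and +0.3 kcal/mol; this step lies inside that span. In the median the class hardly moves, by 0.0 kcal/mol: what matters is the allowance; what carries over to a next step computed alike is the barrier at B3LYP/def2-SVP plus the class's median, with an allowance of 1.3 kcal/mol, as an estimate of the barrier at B3LYP-D3(BJ)/def2-SVP: eight of ten or more of the steps counted came within the allowance. Before anything is added, this step's two barriers stand 0.2 kcal/mol apart; with the median added the sum reads 12.4 kcal/mol and misses by 0.2 kcal/mol: within the allowance. This step is one of the 36 steps counted. This step's barrier is better taken from ωB97M-V/def2-TZVP, which on the same geometries gives 22.6 kcal/mol.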